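`C[S:2][O:5][C:4]1([C:6]#[C:8]c2ccc(C#N)cc2)CCC1`

Let us read the groups off the board. C4 is a carbon of a cyclobutane ring, and it carries O5 and the alkyne carbon C6. C8, the other alkyne carbon, carries an aryl ring with a cyano group in the para position. O5 is bonded to S2, and S2 carries a methyl group. Now we write the whole reaction out: `C[S:2][O:5][C:4]1([C:6]#[C:8]c2ccc(C#N)cc2)CCC1>>C[S@:2](=[O:5])[C:8](c1ccc(C#N)cc1)=[C:6]=[C:4]1CCC1`. As drawn, from left to right, this step is a [2,3]-sigmatropic rearrangement of a propargylic sulfenate to an allenyl sulfoxide. In this step C8-S2 forms and C4-O5 breaks. C6-C4 rises to a double bond, O5-S2 rises to a double bond, and C8-C6 drops to a double bond. S2, O5, C4, C6 and C8 are the atoms of the ring of five at the transition state.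

The forecaster reasoned that one closed transition state would carry the shift with no intermediate, so the path should run in a single stage. The forecaster thought that the fully substituted ring carbon C4 would comfortably bear positive or radical-like character as C4-O5 loosened. It reasoned, mistakenly, that the aryl ring with its cyano group would make C8 a willing acceptor for the sulfur lone pair; such a ring makes the far alkyne carbon, C6, the electrophilic one. The forecaster concluded that C4-O5 would stretch first and furthest, with C8-S2 only partly made at the saddle point. The forecaster judged the change to a sulfoxide and an allene to be appreciably downhill, and it inferred that the transition state would lie early, on the reactant side. The forecaster assumed that sulfenates of this type should rearrange readily, and it reasoned from that to a figure for the barrier.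

We now walk the path from the reactant end, and we put our conventions on the board. Bond orders are Wiberg bond orders in the IAO basis and charges are IAO charges. The level is B3LYP-D3(BJ)/def2-SVP in the gas phase, the energies are given in electronic energy and a barrier is counted from the minimum at the reactant end of the path, unless something else is named. We watch C8-S2 and C4-O5 on the climb: 25% of the way along the stretch of the path in which the bonds change, the electronic energy at B3LYP-D3(BJ)/def2-SVP in the gas phase lies 14.3 kcal/mol above the minimum at the reactant end of the path; C8-S2 measures 2.59 Å (bond order 0.13), C4-O5 measures 1.50 Å (0.84).

Where does the transition state lie? The transition state comes at 55% of the stretch of the path in which the bonds change. On its place in terms of bond order, the blind forecast that the transition state would be early does not hold: at the transition state the two forming and breaking bonds stand, on average, at 55% of their change in bond order; under 40% counts as early and over 60% as late, so it is central; the per cent of the stretch measures something else, the place on the way.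

Do C8-S2 and C4-O5 change in step or one after the other? C8-S2 reaches half of its change at 49% of the stretch of the path in which the bonds change, and C4-O5 reaches half of its change at 55% of that stretch. The blind forecast that C4-O5 would change before C8-S2 along the path has the numbers leaning against it: they put C8-S2 ahead, though not by enough on every measure for a firm call.

How high is the summit? The calculation gives a barrier of 21.6 kcal/mol at ωB97M-V/def2-TZVP//B3LYP-D3(BJ)/def2-SVP in the gas phase, in electronic energy, above the minimum at the reactant end of the path. Beside it stands a barrier of 21.3 kcal/mol at B3LYP-D3(BJ)/def2-SVP in the gas phase, in electronic energy, above the minimum at the reactant end of the path. The blind forecast of 17.0 kcal/mol for the barrier in electronic energy above the minimum at the reactant end of the path at B3LYP-D3(BJ)/def2-SVP in the gas phase turned out 4.3 kcal/mol too low. Now the shape of the path: the blind forecast that the path would run in one stage holds: the path has a single stage.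

We return to C8-S2 and C4-O5: 99% of the way along the stretch of the path in which the bonds change, the electronic energy at B3LYP-D3(BJ)/def2-SVP in the gas phase lies 13.1 kcal/mol above the minimum at the reactant end of the path; C8-S2 measures 1.93 Å (bond order 0.72), C4-O5 measures 2.57 Å (0.07). At 99% of that stretch the path is not yet at its end: the energy there lies 3.5 kcal/mol above the minimum at the product end of the path. For the whole step we have a reaction energy of 9.6 kcal/mol at B3LYP-D3(BJ)/def2-SVP in the gas phase, in electronic energy, between the minima at the two ends of the path. The blind forecast that the step would be appreciably downhill does not hold at this level. A basis as small as def2-SVP describes oxidised sulfur poorly. B3LYP-D3(BJ)/def2-SVP puts this step's reaction energy too high: on the same geometries ωB97M-V/def2-TZVP gives +2.4 kcal/mol. By experiment this kind of rearrangement runs downhill, even where a calculation makes it uphill: in solution, propargylic sulfenates as a rule turn wholly into the allenyl sulfoxides.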